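Which bonds have to be made and broken, named by their atom labels, in the step `CO/[C:3](=[N:8]\C)[N-:7][N+:9]#[C:2]c1ccccc1F>>CO[c:3]1[n:8](C)[c:2](-c2ccccc2F)[n:9][n:7]1`, and what sits at the reacting atoms?

The step drawn here, read from left to right, is a ring closure of an N-imidoyl nitrile imine to a 4H-1,2,4-triazole.

The one bond to be made is C2-N8, and it closes the ring. No bond is lost outright: the other changes are changes of drawn order. C3-N8 drops to a single bond, N7-C3 rises to a double bond, and C2-N9 drops from a triple bond to a double bond.

The reactant is an open chain with two formal charges, a negative one on N7 and a positive one on N9. The two atoms that meet are C2, the carbon of the triple bond to N9, and N8, the nitrogen of the double bond to C3. Between them the chain runs through N9, N7 and C3. C2 bears a phenyl group with a fluorine atom ortho to the point of attachment. N8 bears a methyl group, and C3 bears a methoxy group.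

The product is a five-membered ring of three nitrogen atoms and two carbon atoms, and it carries no formal charge. In it N8 stands between C2 and C3 with its methyl group, as the one ring nitrogen that bears a substituent.

A single level serves throughout, B3LYP-D3(BJ)/def2-SVP in the gas phase, for geometries and harmonic frequencies too; each reaction energy is the difference between the reactant and the product, each at its lowest located minimum: what the product side has, less what the reactant side has; throughout this class one molecule becomes another. The electronic reaction energy of this step, -51.7 kcal/mol, becomes -49.3 kcal/mol with zero-point energy: the correction amounts to +2.4 kcal/mol. The correction is a change in zero-point energy, the energy that every vibration keeps even at absolute zero: no molecule is gained or lost here, so the correction reflects stiffer or softer vibrations, not more or fewer of them. For the 17,607 computed steps of whatever class in which one molecule becomes another, the largest with 26 non-hydrogen atoms, the middle one of the corrections is 0.0 kcal/mol; four in five stay between -0.9 kcal/mol and +1.9 kcal/mol; without a class to go by, the rule by the count of molecules gives the estimate: the electronic reaction energy itself, with a margin of 1.9 kcal/mol. The 65 steps counted for this class have their median correction at +2.4 kcal/mol, and four in five of the corrections lie between +2.1 kcal/mol and +2.7 kcal/mol; the step told here stands inside that range. For a further step of the class: add 2.4 kcal/mol to its electronic reaction energy to obtain the one with zero-point energy; margin 0.3 kcal/mol, that range's farthest reach from its median, which covers at least four in five of the counted steps; a margin here is on the correction alone, not on the reaction energy's own accuracy. Worked on this step, the rule by the count of molecules keeps -51.7 kcal/mol; the calculation has -49.3 kcal/mol; the two lie 2.4 kcal/mol apart, outside the count's margin of 1.9 kcal/mol. With the class's median, -51.7 kcal/mol plus 2.4 kcal/mol, the estimate for this step, -49.3 kcal/mol, meets the computed value to the tenth; here the class's rule comes nearer. B3LYP-D3(BJ)/def2-SVP puts this step's electronic reaction energy too high: on the same geometries ωB97M-V/def2-TZVP gives -59.9 kcal/mol.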